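Start with the bonds that have to be made and broken, and read them from the reaction as drawn: `C[CH2:2]C.N[CH:3]=[O:4]>>C[CH:2](C)[C@H:3](N)[OH:4]`. C2-C3 forms, H2-O4 forms, C2-H2 breaks, and C3-O4 drops to a single bond. Steps of two public data sets, computed anew, with the same pattern of forming, breaking and order-changing bonds between the same elements make up its class.

What are the two molecules? The one on the left is propane, a chain of three carbons, and C2 is its central carbon. What does C2 carry? Two methyl groups, one hydrogen that stays in place, and H2, the hydrogen that changes partner. The other molecule is formamide. Its carbon, C3, carries an amino group and one hydrogen, and it is double-bonded to O4. What sits on O4? As drawn, C3 is its one neighbour. Neither molecule has a formal charge, and neither contains a ring as drawn.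

Where do the atoms of the broken bond go? C2 attaches to C3, and H2 attaches to O4. You can therefore read the step as the addition of a carbon-hydrogen bond of propane across the carbon-oxygen double bond of formamide, with carbon going to carbon and hydrogen going to oxygen. Two molecules enter, and one leaves. At the saddle point, the reacting atoms form a ring of four atoms. Count them around: C2, H2, O4, C3.

What is new in the product? C3 now bears C2, a hydroxyl group made of O4 and the former H2, the amino group and its hydrogen: four different groups, drawn with one defined configuration. C2 now bears C3, its two methyl groups and its remaining hydrogen.

Counted from the separated molecules: electronic energies, gas phase, geometries from B3LYP-D3(BJ)/def2-SVP throughout. Between M06-2X/def2-TZVP and ωB97M-V/def2-TZVP this step's barrier moves by +1.0 kcal/mol: from 80.1 kcal/mol to 81.1 kcal/mol. For that change the class's median is +0.6 kcal/mol over 89 steps computed alike; eight of ten lie between -0.9 kcal/mol and +1.2 kcal/mol; this step lies inside that span. For a next step of this class computed alike: add the class's median to the barrier at M06-2X/def2-TZVP and allow for 1.5 kcal/mol: in eight of ten or more of these steps the sum lay that near the barrier at ωB97M-V/def2-TZVP. For this step the sum is 80.7 kcal/mol and the barrier at ωB97M-V/def2-TZVP 81.1 kcal/mol: 0.4 kcal/mol apart, within the allowance; taken as it is, the barrier at M06-2X/def2-TZVP misses that at ωB97M-V/def2-TZVP by 1.0 kcal/mol; this step is one of the 89 steps counted.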